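The bonds to be broken in `C/C(c1ccncc1)=[C:6]1/[CH2:8][C:1](=O)[O:7]1>>CC(c1ccncc1)=[C:6]=[O:7].O=[C:1]=[CH2:8]` are C8-C6 and C1-O7, which lie on opposite sides of the four-membered ring of the reactant. That ring is a beta-lactone: C6 is joined to C8, C8 to C1, C1 to O7 and O7 back to C6. C8 is a methylene carbon with two hydrogens and no other group. C1 is the carbonyl carbon of the lactone and carries an exocyclic oxygen. C6 is the ring carbon that bears the exocyclic carbon-carbon double bond, and the outer carbon of that double bond carries a methyl group and a pyridine ring, attached at the ring position opposite the pyridine nitrogen. The two breaks take the four-membered ring apart and leave two molecules, each holding two of the ring atoms: C8 with C1, and C6 with O7. In one of them C8-C1 rises to a double bond, and C1 is the central carbon of the parent ketene, between the methylene end C8 and its oxygen. In the other O7-C6 rises to a double bond, and C6 is the central carbon of a second ketene, double-bonded to O7 on one side and to its former exocyclic partner on the other. 54 reactions that we have computed ourselves make up a card (a summary in numbers, counted over reactions of one class) of this reaction's class: each is, as drawn, a [2+2] cycloreversion of a 4-alkylidene beta-lactone to two ketenes; without exception they start from a beta-lactone with no group at position 3 and an exocyclic double bond at position 4 whose outer carbon bears either one group or methyl and a second group, a 4-isopropylidene beta-lactone with one group at position 3, or a 4-methylene beta-lactone with methyl and a second group at position 3. At ωB97M-V/def2-TZVP//B3LYP-D3(BJ)/def2-SVP in the gas phase, all energies are electronic; a barrier counts from the minimum at the reactant end of the path. The card's median barrier is 49.7 kcal/mol, and eight of ten of its barriers lie between 45.1 kcal/mol and 54.1 kcal/mol. Estimating each member by the median of all the others gives a mean absolute error of 2.6 kcal/mol, and 52% of the members come out within two kcal/mol. This reaction's own estimate, made without it, is 49.7 kcal/mol. The barrier that the calculation finds for this reaction is 48.7 kcal/mol. This reaction's barrier falls inside the span of eight of ten of the card's barriers. By 1.0 kcal/mol the estimate is too high: a miss smaller than the card's mean error, 2.6 kcal/mol. At the saddle point, for C8-C6 eight of ten of the card's reactions have 1.61 Å to 1.77 Å, the card estimates 1.65 Å, and the calculation gives 1.64 Å; for C1-O7 eight of ten of the card's reactions have 2.32 Å to 2.46 Å, the card estimates 2.41 Å, and the calculation gives 2.48 Å.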